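The bonds to be made and broken are read from the reaction as drawn: `CC(=O)[N-:6]/[N+:4](C)=[N:3]/C.CC(=O)[C:8]#[CH:9]>>CC(=O)[N:6]1[N:4](C)[N:3](C)[C:8](C(C)=O)=[CH:9]1`. As drawn, from left to right, this step is a 1,3-dipolar cycloaddition of an azimine to an alkyne. Two bonds form, N3-C8 and N6-C9, and no bond breaks. The azimine on the left is an open chain of three nitrogens, N6, N4 and N3. N6 carries the formal negative charge and an acetyl group; N4, in the middle of the chain, carries the formal positive charge and a methyl group; N3, at the other end, carries a methyl group. N3-N4 is drawn double in this molecule and drops to a single bond. The partner is an alkyne with an acetyl group on C8 and a hydrogen on C9, the terminal carbon. C8-C9 is drawn triple here and is a double bond on the product side. The product is one neutral molecule with a five-membered ring of three nitrogens and two carbons, running N6, N4, N3, C8, C9. Both formal charges are gone from it. N3 has single bonds to N4, to C8 and to its methyl group; N6 has single bonds to N4, to C9 and to the carbonyl carbon of its acetyl group. The comparison is of electronic energies in the gas phase; each reaction energy is taken between the separate, relaxed molecules of the two sides; one set of geometries, optimised at B3LYP-D3(BJ)/def2-SVP, serves both levels. For this step the calculation gives a reaction energy of -73.7 kcal/mol at B3LYP-D3(BJ)/def2-SVP and of -63.6 kcal/mol at B3LYP-D3(BJ)/def2-TZVP; the shift is +10.1 kcal/mol. For this class (413 counted steps), the shift has a median of +9.5 kcal/mol, eight of ten from +7.8 kcal/mol to +11.4 kcal/mol; this step is among those counted and lies inside that span. As to a further step of the class, the class's rule gives its reaction energy at B3LYP-D3(BJ)/def2-TZVP as the one at B3LYP-D3(BJ)/def2-SVP plus 9.5 kcal/mol, allowing 1.9 kcal/mol, that span's farthest reach from its median; the margin is on the shift between the two levels alone, not on how accurate either level is. For this step the rule yields -73.7 kcal/mol plus 9.5 kcal/mol, that is -64.2 kcal/mol; the calculation at B3LYP-D3(BJ)/def2-TZVP has -63.6 kcal/mol, a gap of 0.6 kcal/mol, inside the margin.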